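`COC(=O)C[C:8](=O)[O:2]/[CH:3]=[N:9]/C>>COC(=O)C[C:8](=O)[N:9](C)[CH:3]=[O:2]`

`C/[N:9]=[CH:3]/[O:2][CH:8]=O>>C[N:9]([CH:3]=[O:2])[CH:8]=O`

The two reactions drawn here belong to one class: read from left to right, each is a Mumm rearrangement.

What stays the same in both reactions is the reacting core. The carbonyl carbon C8 is bonded to O2, O2 is bonded to C3, which bears one hydrogen, and C3 is double-bonded to N9, which carries a methyl group. Each reactant is thus an imidate with an acyl group on its oxygen O2. In the (methoxycarbonyl)methyl member and in the hydrogen member alike, N9-C8 forms and O2-C8 breaks. In the same step, C3-N9 drops to a single bond and C3-O2 rises to a double bond. The one group that is changed stands on C8, an atom that gains one bond and loses another. In the (methoxycarbonyl)methyl member, C8 carries a methylene carbon, which in turn carries a methyl ester group; in the hydrogen member, C8 carries a hydrogen atom. The products are imides, in which N9 is bonded to C3, to C8 and to its methyl group. C3 is a formyl carbon in each product. The product of the hydrogen member thus has two formyl groups on N9, and that of the (methoxycarbonyl)methyl member has one formyl group and one acyl group bearing the methyl ester.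

The barriers are given in electronic energy, in the gas phase; for either member a barrier is the height above the reactant at its lowest located minimum; gaps of 1.0 kcal/mol or less are left uncalled; no structure is optimised anew for either level: the geometries are those of B3LYP-D3(BJ)/def2-SVP.

At B3LYP/def2-SVP, the (methoxycarbonyl)methyl member has a barrier of 24.4 kcal/mol and the hydrogen member one of 23.0 kcal/mol; the hydrogen member's is the lower by 1.4 kcal/mol.

At B3LYP-D3(BJ)/def2-SVP one finds a barrier of 21.8 kcal/mol for the (methoxycarbonyl)methyl member and of 22.8 kcal/mol for the hydrogen member; at 1.0 kcal/mol apart the two are too close to call.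

The barriers move by -2.6 kcal/mol for the (methoxycarbonyl)methyl member and by -0.2 kcal/mol for the hydrogen member between B3LYP/def2-SVP and B3LYP-D3(BJ)/def2-SVP; with its sign, as the hydrogen member's barrier less the (methoxycarbonyl)methyl member's, the gap reads -1.4 kcal/mol and then +1.0 kcal/mol: a move of 2.4 kcal/mol.

Across 136 counted pairs of 109 reactions in this class, a single barrier moves by a median of 1.3 kcal/mol, the gap of a pair by a median of 0.6 kcal/mol, signs left aside; eight of ten gaps stay within 1.4 kcal/mol; the order that is called at B3LYP/def2-SVP, in 92 pairs, stands at B3LYP-D3(BJ)/def2-SVP in 67, is turned round in none and is too close to call in 25; the count takes in this pair too.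

Where a further pair of the class comes in, carry the gap over from B3LYP/def2-SVP to B3LYP-D3(BJ)/def2-SVP unchanged and allow 1.4 kcal/mol, which covers eight cases of ten; a single barrier is another matter: its median move, 1.3 kcal/mol, is at least twice the gap's, 0.6 kcal/mol; the 1.4 kcal/mol comes from the spread of the gaps' moves and says nothing of the error of either level.

The gap of this pair moves by 2.4 kcal/mol, which lies beyond the 1.4 kcal/mol that covers eight cases of ten; and the order that is called at B3LYP/def2-SVP cannot be called at B3LYP-D3(BJ)/def2-SVP.

How often such an estimate holds was counted on some computed cases of the class; for further cases it may hold less often.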